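`[N-:9]=[N+:7]=[O:2].CC(C)(C)O[C:4](C)=[CH2:5]>>CC(C)(C)O[C@:4]1(C)[N:9]=[N:7][O:2][CH2:5]1`

`[N-:9]=[N+:7]=[O:2].C[C:4](Oc1ccccc1)=[CH2:5]>>C[C@:4]1(Oc2ccccc2)[N:9]=[N:7][O:2][CH2:5]1`

One class holds both reactions shown: taken from left to right as drawn, either one is a 1,3-dipolar cycloaddition of nitrous oxide to an alkene.

In both reactions the same nitrous oxide, `[N-:9]=[N+:7]=[O:2]`, stands on the left-hand side, its chain running N9, N7, O2, with a formal negative charge on N9 and a formal positive charge on N7. Its partner in the tert-butoxy member is the alkene `[CH2:5]=[C:4](C)OC(C)(C)C`, and in the phenoxy member the alkene `[CH2:5]=[C:4](C)Oc1ccccc1`; each has a methylene end, C5, double-bonded to C4. On the right-hand side of each reaction stands one neutral molecule with a ring of five atoms in the sequence O2, N7, N9, C4, C5: `CC(C)(C)O[C@@:4]1(C)[CH2:5][O:2][N:7]=[N:9]1` in the tert-butoxy member, `C[C@@:4]1(Oc2ccccc2)[CH2:5][O:2][N:7]=[N:9]1` in the phenoxy member. The new bonds in each reaction are O2-C5 and N9-C4. C5-C4 drops to a single bond, O2-N7 drops to a single bond, and the two formal charges are gone. The one group changed is the group on C4: tert-butoxy in the tert-butoxy member, phenoxy in the phenoxy member, each bonded through its oxygen. It stands directly on an atom whose bonds change, on both sides: on the alkene carbon C4 at the left, and at the right on the ring carbon C4, next to N9 and C5.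

A difference of 1.0 kcal/mol or less is too close to call; above that, the lower reaction energy is the more negative or less positive one; for both members the reaction energy is taken between the separate, relaxed molecules of the two sides, right-hand side less left-hand side; the four numbers rest on the structures optimised at B3LYP-D3(BJ)/def2-SVP; neither the kind of energy nor the medium changes: each number is an electronic reaction energy in the gas phase.

The tert-butoxy member's reaction energy at B3LYP/def2-SVP amounts to 0.5 kcal/mol, the phenoxy member's to -0.6 kcal/mol; the phenoxy member's reaction energy is the lower of the two, by 1.1 kcal/mol.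

At B3LYP-D3(BJ)/def2-SVP the tert-butoxy member shows a reaction energy of -5.0 kcal/mol, the phenoxy member one of -5.3 kcal/mol; neither is named as the lower, since 0.3 kcal/mol is too close to call.

On paper, the phenoxy member's reaction forwards and the tert-butoxy member's backwards add up to an exchange, whose energy is the phenoxy member's reaction energy less the tert-butoxy member's.

On going from B3LYP/def2-SVP to B3LYP-D3(BJ)/def2-SVP the reaction energy of the tert-butoxy member shifts by -5.5 kcal/mol, the one of the phenoxy member by -4.7 kcal/mol; the difference reads -1.1 kcal/mol at B3LYP/def2-SVP and -0.3 kcal/mol at B3LYP-D3(BJ)/def2-SVP and so changes by 0.8 kcal/mol.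

Within the class (107 counted pairs from 124 reactions), by size, reaction energies shift by 5.0 kcal/mol in the median and differences change by 0.5 kcal/mol; eight in ten differences change by no more than 0.8 kcal/mol; of 79 pairs with a lower member at B3LYP/def2-SVP, that member is still the lower at B3LYP-D3(BJ)/def2-SVP in 71, the other one in none, and the call is too close in 8; this pair was itself counted.

For one more pair from the class, take the difference at B3LYP-D3(BJ)/def2-SVP to be its value at B3LYP/def2-SVP: within 0.8 kcal/mol of that value eight times out of ten; in 71 of the 79 ranked pairs the lower member stays the same; single reaction energies are shifted at least twice as much, 5.0 kcal/mol against 0.5 kcal/mol in the median; agreement between the two settings is counted; the accuracy of either level is a separate matter.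

The rule, applied to this pair, misses by 0.8 kcal/mol, within the 0.8 kcal/mol allowed; and a ranking is possible at B3LYP/def2-SVP (the phenoxy member lower) but not at B3LYP-D3(BJ)/def2-SVP.

How often such an estimate holds was counted on some computed cases of the class; for further cases it may hold less often.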